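At the reacting centre of `C=[N:8][N@@H+:6]([O-:3])[CH:4]=C`, N6 carries four substituents: a hydrogen, the oxide oxygen O3, the vinyl group through its carbon C4, and the imine nitrogen N8. The other side of the arrow is `C=[N:8][NH:6][O:3][CH:4]=C`. The steps classed with this one are steps that start from one molecule, taken from a public data set and computed anew; they share one pattern of bonds with it: a carbon-oxygen bond forms and a carbon-nitrogen bond breaks. In the steps of one class the same bonds change and the same ones share an atom; the members have at most 10 non-hydrogen atoms.

Note to self, keep the atoms straight. The reactant has six non-hydrogen atoms. N6 has a formal plus charge and O3 a formal minus charge, and O3 is a terminal oxygen bonded to N6 alone. C4 is the inner vinyl carbon: it bears one hydrogen and a double bond to a methylene end. N8 has a double bond to its own methylene carbon and a single bond to N6. C4 and O3 are linked only through N6, so the new bond joins two atoms that both sit on N6 in the reactant. In this step C4-O3 forms and N6-C4 breaks, so the vinyl group ends up on O3. At the saddle point, N6, O3 and C4 form a three-membered ring, and N8 lies outside it. In the product O3 is a neutral oxygen bridging C4 and N6, and N6 is a neutral nitrogen bearing its hydrogen, O3 and N8.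

Gas phase, electronic energies, barriers from the minimum at the reactant end of the path; the geometries come from B3LYP-D3(BJ)/def2-SVP. From M06-2X/def2-TZVP to ωB97M-V/def2-TZVP this step's barrier goes from 34.7 kcal/mol to 36.3 kcal/mol: by +1.6 kcal/mol. In its class, 145 steps computed alike, the same change comes to -2.1 kcal/mol in the median and to between -3.2 kcal/mol and +0.1 kcal/mol in eight of ten: this step lies over the upper end of that span. The class's median move, -2.1 kcal/mol, is smaller than the allowance, so it is the allowance that counts; for a next step of this class computed alike, add the class's median to its barrier at M06-2X/def2-TZVP and allow 2.2 kcal/mol either way for the barrier at ωB97M-V/def2-TZVP: in the class itself that held for eight of ten or more of the steps. Taken as it is, this step's barrier at M06-2X/def2-TZVP misses the one at ωB97M-V/def2-TZVP by 1.6 kcal/mol; adding the median gives 32.6 kcal/mol and leaves 3.7 kcal/mol: outside the allowance; on this step the median added makes the miss larger, not smaller. This step is one of the 145 steps counted.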